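What changes in this step, `C=[C:6]([N:4]=[CH2:5])[NH:1][C:9](=C)C>>C=[C:6]([N+:4](=[CH2:5])[C:9](=C)C)[NH-:1]`, and what barrier does the calculation find for it?

Two bonds have to be dealt with: C9-N4 has to be made, and N1-C9 has to be broken. The class of this step gathers steps that start from one molecule, drawn from two public data sets and recomputed at one level, in each of which, as here, a carbon-nitrogen bond forms and a carbon-nitrogen bond breaks. The sorting looks at the changing bonds and at which of them share an atom, at nothing beyond in the molecule; the members hold up to 9 non-hydrogen atoms.

Start with the reactant, one neutral open-chain molecule of eight non-hydrogen atoms. Its centre is C6, which carries a methylene end through a double bond and has single bonds to two nitrogens, N4 and N1. N4 has two neighbours: C6, and the methylene end C5, to which it is joined by a double bond. N1 bears one hydrogen and links C6 to C9. C9 is an alkene carbon with a methylene end of its own and a methyl group. Both nitrogens stand on C6, one atom apart, and C9 exchanges one of them for the other: it starts on N1 and ends on N4. In the product, the new C9-N4 bond gives N4 three carbon neighbours, C5, C6 and C9, and a formal positive charge. N1 bears its one hydrogen, has C6 as its only carbon neighbour and carries a formal negative charge.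

In this class one molecule passes through the saddle point; level, geometries and harmonic frequencies: B3LYP-D3(BJ)/def2-SVP, gas phase; both barriers count from the minimum at the reactant end of the path. Vibrations keep half a quantum each even at absolute zero: the zero-point energy; its change on the way to the saddle point goes into the barrier. In electronic energy the barrier is 67.9 kcal/mol, with zero-point energy 64.8 kcal/mol: this step's correction comes to -3.1 kcal/mol. Counted over 49 of the class's steps, the correction has a median of -2.2 kcal/mol; the middle four fifths reach from -3.1 kcal/mol to -1.4 kcal/mol; the step told here lies at the lower end of that range. Taking 2.2 kcal/mol off the electronic barrier of each of these steps gave the one with zero-point energy to within 0.9 kcal/mol in at least four cases in five: the margin to keep. What the median correction gives here, 65.7 kcal/mol, misses the computed 64.8 kcal/mol by 0.9 kcal/mol: inside the margin.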